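A: Look at the groups first in `C[N+:9](C)([C@H:7](c1ccccn1)[CH:5]=[CH2:4])[O-:2]>>C[N:9](C)[O:2][CH2:4]/[CH:5]=[CH:7]/c1ccccn1`. N9 carries a positive charge, two methyl groups, the negatively charged oxygen O2 and C7. C7 carries a pyridine ring and the vinyl group, with C5 next to it and C4 at the end.

B: Which bonds change?

A: C7-N9 breaks and C4-O2 forms, C4-C5 drops to a single bond and C5-C7 rises to a double bond.

A: As drawn, from left to right, this step is a [2,3]-Meisenheimer rearrangement of an allylic amine oxide.

B: What would one expect from the structures alone?

A: The forecaster reasoned that the separated charges of the reactant would leave it high in energy. It expected a large driving force toward the neutral product. The forecaster thought that C7 would spread developing charge or radical character into the pyridine ring. That should make the barrier low. Oxygen should reach the terminal carbon C4 easily.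

B: And on the product side?

A: The forecaster argued that the new alkene would gain stabilization from conjugation with the pyridine ring. It also expected a stronger carbon-oxygen bond in exchange for the carbon-nitrogen bond. The forecaster concluded that the step would be facile and strongly exothermic.

B: How high is the barrier in the calculation?

A: First the convention: the level is ωB97M-V/def2-TZVP//B3LYP-D3(BJ)/def2-SVP in the gas phase, the energies are given in electronic energy and a barrier is counted from the reactant at its lowest located minimum, unless something else is named. The saddle point has a barrier that comes to 13.0 kcal/mol in electronic energy above the reactant at its lowest located minimum at ωB97M-V/def2-TZVP//B3LYP-D3(BJ)/def2-SVP in the gas phase.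

A: The blind forecast of 17.0 kcal/mol for the barrier in electronic energy above the reactant at its lowest located minimum at ωB97M-V/def2-TZVP//B3LYP-D3(BJ)/def2-SVP in the gas phase turned out 4.0 kcal/mol too high.

B: Does the path itself start from that minimum?

A: The path starts from a minimum of its own, and that start gives a barrier that comes to 7.2 kcal/mol in electronic energy above the minimum at the reactant end of the path at ωB97M-V/def2-TZVP//B3LYP-D3(BJ)/def2-SVP in the gas phase.

B: What do other levels give for the same structures?

A: On the geometries optimised at B3LYP-D3(BJ)/def2-SVP, the saddle point's and those of the minima on both sides, the barrier in electronic energy above the reactant at its lowest located minimum in the gas phase comes to 6.5 kcal/mol at B3LYP-D3(BJ)/def2-SVP, 12.9 kcal/mol at M06-2X/def2-TZVP, 9.0 kcal/mol at PBE0-D3(BJ)/def2-TZVP, 11.3 kcal/mol at ωB97X-D/def2-TZVP and 13.0 kcal/mol at ωB97M-V/def2-TZVP.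

B: And the shift from the geometry's own level?

A: Set against B3LYP-D3(BJ)/def2-SVP, PBE0-D3(BJ)/def2-TZVP//B3LYP-D3(BJ)/def2-SVP raises the barrier, counted from the reactant at its lowest located minimum, by 2.5 kcal/mol; both barriers are in electronic energy in the gas phase.

B: The next one?

A: Set against B3LYP-D3(BJ)/def2-SVP, ωB97X-D/def2-TZVP//B3LYP-D3(BJ)/def2-SVP raises the barrier, counted from the reactant at its lowest located minimum, by 4.8 kcal/mol; both barriers are in electronic energy in the gas phase.

B: And the remaining one?

A: Set against B3LYP-D3(BJ)/def2-SVP, M06-2X/def2-TZVP//B3LYP-D3(BJ)/def2-SVP raises the barrier, counted from the reactant at its lowest located minimum, by 6.4 kcal/mol; both barriers are in electronic energy in the gas phase.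

B: Where does the step lead?

A: The path has a -18.6 kcal/mol reaction energy in electronic energy between the minima at the two ends of the path at ωB97M-V/def2-TZVP//B3LYP-D3(BJ)/def2-SVP in the gas phase. It also has a -22.0 kcal/mol reaction energy in electronic energy between the minima at the two ends of the path at B3LYP-D3(BJ)/def2-SVP in the gas phase. The step comes with a -13.7 kcal/mol reaction energy in electronic energy between the reactant and the product, each at its lowest located minimum at ωB97M-V/def2-TZVP//B3LYP-D3(BJ)/def2-SVP in the gas phase.

A: The blind forecast of -33.0 kcal/mol for the reaction energy in electronic energy between the reactant and the product, each at its lowest located minimum at ωB97M-V/def2-TZVP//B3LYP-D3(BJ)/def2-SVP in the gas phase turned out 19.3 kcal/mol too low.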